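`COC(=O)[CH:6]=[N+:3]=[N-:5].C[C:1]#[C:7]Br>>COC(=O)[C@H:6]1[N:3]=[N:5][C:1](C)=[C:7]1Br`

`Clc1ccc([CH:6]=[N+:3]=[N-:5])cc1.C[C:1]#[C:7]Br>>C[C:1]1=[C:7](Br)[C@@H:6](c2ccc(Cl)cc2)[N:3]=[N:5]1`

Read from left to right, both reactions drawn here are of one class: each is a 1,3-dipolar cycloaddition of a diazo compound to an alkyne.

The two drawings differ at one place, the group on C6: the methoxycarbonyl member carries an ester group there, and the 4-chlorophenyl member carries a benzene ring with a chlorine atom opposite the point of attachment. In each member the diazo compound is a chain of three atoms, C6, N3 and N5, with a hydrogen on C6, a positive formal charge on N3 and a negative formal charge on N5. The partner is one alkyne for both: C1 bears a methyl group, C7 bears a bromine atom, and a triple bond joins these two carbons. Two bonds form, C6-C7 and N5-C1. No bond breaks outright. C6-N3 drops to a single bond, and C7-C1 drops to a double bond. The varied group sits directly on a reacting atom. C6 is one end of the new bond C6-C7. Each product is a neutral ring of five atoms, C6, N3, N5, C1 and C7, with a double bond between the two nitrogens. In that ring C6 is a carbon bearing its hydrogen and the varied group.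

All barriers here are electronic energies from one level, B3LYP-D3(BJ)/def2-SVP; gaps of 1.0 kcal/mol or less are left uncalled; either member's barrier starts from the separated molecules; the geometries come from the gas phase for both media.

In the gas phase, the methoxycarbonyl member has a barrier of 16.3 kcal/mol and the 4-chlorophenyl member one of 12.2 kcal/mol; the 4-chlorophenyl member's is the lower by 4.1 kcal/mol.

In a conductor-like polarizable continuum model of toluene the calculation gives 17.1 kcal/mol for the methoxycarbonyl member and 13.0 kcal/mol for the 4-chlorophenyl member, a gap of 4.1 kcal/mol with the 4-chlorophenyl member as the lower.

The methoxycarbonyl member's barrier moves by +0.8 kcal/mol from the gas phase to the conductor-like model of toluene, the 4-chlorophenyl member's by +0.8 kcal/mol: taken as the 4-chlorophenyl member's barrier less the methoxycarbonyl member's, the gap is -4.1 kcal/mol before the change and after, the same to the tenth.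

For the 326 pairs counted in this class, which 312 reactions make up, by size, the median move is 0.9 kcal/mol for a barrier and 0.3 kcal/mol for a gap, and eight gaps of ten move by 0.7 kcal/mol or less; where the gap is called in the gas phase, in 225 pairs, the order holds in the conductor-like model of toluene in 211, turns in none and is too close to call in 14; this pair is one of those counted.

Turning to a further pair of the class, the estimate of the gap in the conductor-like model of toluene is the gap in the gas phase, to within 0.7 kcal/mol in eight cases of ten; a barrier by itself moves by 0.9 kcal/mol in the median, at least twice as far as a gap (0.3 kcal/mol); these numbers are on the change of medium alone, not on how true the continuum model is.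

For this pair the gap's move is 0.0 kcal/mol: within the 0.7 kcal/mol that covers eight cases of ten; and the order stands: the lower barrier is the 4-chlorophenyl member's in the gas phase and in the conductor-like model of toluene.

How often such an estimate holds was counted on some computed cases of the class; for further cases it may hold less often.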